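`O=[C:6]=[CH:7]F.COC(=O)OC[CH:5]=[O:8]`

On the making side, C7-C5 forms and C6-O8 forms; on the breaking side nothing goes outright, but C7-C6 drops to a single bond and C5-O8 drops to a single bond. The whole change, written out with its labels, is `O=[C:6]=[CH:7]F.COC(=O)OC[CH:5]=[O:8]>>COC(=O)OC[C@H:5]1[C@H:7](F)[C:6](=O)[O:8]1`. One ketene and one aldehyde go in, one molecule comes out, and no atom is lost along the way.

Take the ketene first: it is fluoroketene, `O=[C:6]=[CH:7]F`. C6 is its central carbon, doubly bound to the ketene oxygen on one side and to C7 on the other. C7 is the end carbon, and it carries one fluorine and one hydrogen.

The other partner is the aldehyde `COC(=O)OC[CH:5]=[O:8]`. C5 is the formyl carbon, doubly bound to O8 and carrying one hydrogen. Beside C5 stands a methylene carbon, and that carbon is bound through oxygen to a methyl carbonate group. As drawn, no bond inside the carbonate changes.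

The product, `COC(=O)OC[C@@H]1OC(=O)[C@H]1F`, is a lactone with a four-membered ring. With its labels it reads `COC(=O)OC[C@H:5]1[C@H:7](F)[C:6](=O)[O:8]1`. Going round the ring, O8 is bound to C6, C6 to C7, C7 to C5, and C5 back to O8.

Now to see where everything has ended up. The ketene oxygen stays on C6, which is now the lactone carbonyl carbon. The fluorine and the hydrogen stay on C7, now the ring carbon beside that carbonyl. The aldehyde hydrogen stays on C5, and so does the methylene carbon with its methyl carbonate, now a side chain on the ring. O8 is now the ring oxygen. As drawn, C5 and C7 are the two stereocentres of the product, and they are neighbours in the ring.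

As drawn, this reaction is a [2+2] cycloaddition of a ketene with a carbonyl compound to a beta-lactone; a card of that class is counted over 30 such reactions that we have computed ourselves, each with a path that joins its two ends; all of them pair a monosubstituted ketene with an aliphatic aldehyde, vary in the group on the ketene's end carbon and in the group on the methylene carbon beside the formyl group, and have a halogen and a group bound through O, N, S or Se as their varied groups. A barrier counts from the separated molecules; all energies are electronic, at ωB97M-V/def2-TZVP//B3LYP-D3(BJ)/def2-SVP in the gas phase. The card's barriers have a median of 16.5 kcal/mol; eight of ten lie between 10.9 kcal/mol and 19.7 kcal/mol. The card's test on itself: each member is left out in turn and given the median of the others; the mean absolute error is 3.2 kcal/mol, and 40% of the estimates lie within two kcal/mol. This reaction's own estimate, made without it, is 16.7 kcal/mol. Its calculated barrier is 12.1 kcal/mol. This barrier lies inside the span in which eight of ten of the card's barriers lie. The estimate came out 4.6 kcal/mol too high, a miss larger than the card's mean error of 3.2 kcal/mol. At the saddle point, for C7-C5 the card's middle eight tenths run from 2.22 Å to 2.50 Å, the card's estimate is 2.35 Å, the calculated length 2.37 Å; for C6-O8 the card's middle eight tenths run from 1.63 Å to 1.90 Å, the card's estimate is 1.78 Å, the calculated length 1.86 Å. The saddle point is early, judged by how far the bond changes have come.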